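`C[C:2]([CH3:9])=[C:5](C)[C:3](C1CC1)=[O:8]`

Two ketones share one skeleton. C3 is the carbonyl carbon, double-bonded to O8 and joined to C5. It bears a cyclopropyl group in `C[C:2]([CH3:9])=[C:5](C)[C:3](=[O:8])C1CC1` and a phenyl group in `C[C:2]([CH3:9])=[C:5](C)[C:3](=[O:8])c1ccccc1`. C5 carries a methyl group and is double-bonded to C2, which carries two methyl groups, one of them C9.

What happens to this skeleton? For the cyclopropyl member the step is drawn as `C[C:2]([CH3:9])=[C:5](C)[C:3](C1CC1)=[O:8]>>C[C:2](=[CH2:9])/[C:5](C)=[C:3](/C1CC1)[OH:8]`. H9 moves from C9 to O8: H9-C9 breaks and H9-O8 forms. Along the chain, C9-C2 rises to a double bond, C2-C5 drops to a single bond, C5-C3 rises to a double bond and C3-O8 drops to a single bond. The phenyl member is drawn with the same changes.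

Where does the varied group sit? It stands on C3, next to O8, the atom that takes up H9.

What might such a group do to the barrier? The forecaster reasoned that a phenyl ring would conjugate with the carbonyl better than a cyclopropyl ring. It expected the phenyl ketone to start from the deeper well and to lose more of that stabilization on the way to the transition state. The forecaster pictured a flat ring on C3 pushed against the methyl group on C5. It thought the cyclopropyl group would find more room and might also support the developing enol carbon. The forecaster concluded that the cyclopropyl member should have the lower barrier. It expected the gap to stay limited with the group set apart from the migrating hydrogen.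

Energies are given in electronic energy at ωB97M-V/def2-TZVP//B3LYP-D3(BJ)/def2-SVP in the gas phase and a barrier is counted from the reactant at its lowest located minimum, unless something else is named. On the direction of the effect, the blind forecast that the cyclopropyl member would have the lower barrier holds: the barrier in electronic energy above the reactant at its lowest located minimum at ωB97M-V/def2-TZVP//B3LYP-D3(BJ)/def2-SVP in the gas phase for the cyclopropyl member, 29.9 kcal/mol, is lower than that for the phenyl member, 32.2 kcal/mol. The blind forecast of 1.5 kcal/mol for the gap by which the cyclopropyl member would lie below the other, both barriers taken in electronic energy above the reactant at its lowest located minimum at ωB97M-V/def2-TZVP//B3LYP-D3(BJ)/def2-SVP in the gas phase, came out 0.8 kcal/mol too small, which counts as a hit. In the calculation, the barrier in electronic energy above the reactant at its lowest located minimum at ωB97M-V/def2-TZVP//B3LYP-D3(BJ)/def2-SVP in the gas phase of the phenyl member lies 2.3 kcal/mol above that of the cyclopropyl member.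

Bond orders are Wiberg bond orders in the IAO basis, at B3LYP-D3(BJ)/def2-SVP. How far have H9-C9 and H9-O8 come at each saddle point? At the transition state of the cyclopropyl member, H9-C9 and H9-O8 are about equally far along, and H9-C9 and H9-O8 are about equally far along at the transition state of the phenyl member. Set side by side, the two members are about the same in the H9-O8 distance, the H9-C9 distance, the mean share of their change in bond order that the two forming and breaking bonds have made and the synchronicity, all at the transition state. Along the path, the transition state is central in both members.

Where does the step end? The cyclopropyl member arrives at the enol `C=C(C)/C(C)=C(\O)C1CC1`, the phenyl member at the enol `C=C(C)/C(C)=C(\O)c1ccccc1`. For these two ends, the reaction energy in electronic energy between the reactant and the product, each at its lowest located minimum at ωB97M-V/def2-TZVP//B3LYP-D3(BJ)/def2-SVP in the gas phase for the cyclopropyl member, 11.6 kcal/mol, and that for the phenyl member, 10.8 kcal/mol, are about the same.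

One further pair of barriers remains to be set beside the first. For the geometry's own functional, the barrier in electronic energy above the reactant at its lowest located minimum at B3LYP-D3(BJ)/def2-SVP in the gas phase for the cyclopropyl member, 26.5 kcal/mol, is lower than that for the phenyl member, 28.2 kcal/mol.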